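The question is what barrier and what transition state can be estimated from the structures of the step `C[C:3](CC(F)(F)F)([CH3:8])[N+:2](C)(C)[O-:4]>>C[C:3](CC(F)(F)F)=[CH2:8].C[N:2](C)[OH:4]`, and what the calculation gives for each.

The forecaster pictured O4 reaching over to pull H8 from C8 with C3-N2 letting go. As drawn, from left to right, this step is a Cope elimination.

In the drawing, C3 carries a methyl group, a trifluoroethyl group, the methyl carbon C8 and N2. N2 carries two methyl groups and O4, with a formal positive charge on N2 and a formal negative charge on O4. H8-O4 forms, H8-C8 breaks and C3-N2 breaks, and C8-C3 rises to a double bond. On the product side, C3 keeps its methyl and trifluoroethyl groups, C8 is a methylene end, and N2 keeps its two methyl groups and O4, which now bears the former H8.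

The forecaster assumed a single event with no intermediate, with O4, N2, C3, C8 and H8 closing a cycle. It reasoned that the cost would be set by breaking a carbon-nitrogen bond and a carbon-hydrogen bond while only the oxygen-hydrogen bond and the pi bond were being made. The forecaster judged that this cyclic path should cost well below a stepwise heterolysis in the gas phase. The forecaster thought that the substituents on C3 and the two methyl groups on N2 would raise the energy of the reactant. Stretching C3-N2 should relieve that excess and should lower the barrier a little. The trifluoromethyl group was expected to withdraw electrons inductively and slightly destabilise any positive character at C3. The forecaster judged that effect to be small. The terminal alkene should offer no strong stabilisation either. The forecaster concluded with a definite value for the barrier. For the geometry, the forecaster expected C3-N2 to be clearly stretched at the transition state. H8 should sit roughly midway between C8 and O4, and the forecaster gave a value for the distance from H8 to O4 as well. The forecaster expected a transition state that would be neither early nor late.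

Energies come first. What follows is electronic energy at ωB97M-V/def2-TZVP on geometries from B3LYP-D3(BJ)/def2-SVP in the gas phase, with each barrier counted from the reactant at its lowest located minimum, wherever nothing else is named. Across the whole step the calculation has a 2.5 kcal/mol reaction energy at ωB97M-V/def2-TZVP//B3LYP-D3(BJ)/def2-SVP in the gas phase, in electronic energy, between the separate, relaxed molecules of the two sides. The barrier is the next question. Level after level on the same structures (the saddle point and the minima on both sides, from B3LYP-D3(BJ)/def2-SVP), the barrier in electronic energy above the reactant at its lowest located minimum in the gas phase reads 15.8 kcal/mol at B3LYP-D3(BJ)/def2-SVP, 19.4 kcal/mol at B3LYP-D3(BJ)/6-31G(d), 26.8 kcal/mol at M06-2X/6-311+G(d,p), 26.6 kcal/mol at M06-2X/def2-TZVP and 25.8 kcal/mol at ωB97M-V/def2-TZVP. The blind forecast of 27.0 kcal/mol for the barrier in electronic energy above the reactant at its lowest located minimum at ωB97M-V/def2-TZVP//B3LYP-D3(BJ)/def2-SVP in the gas phase was 1.2 kcal/mol too high, which counts as a hit.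

The geometry of the saddle point comes next, beginning with the hydrogen. H8 starts on C8 with H8-C8 at 1.10 Å at the reactant end of the path, and the saddle point has H8-C8 at 1.26 Å at the transition state. The path takes the new bond to oxygen to H8-O4 at 0.97 Å at the product end of the path by way of H8-O4 at 1.35 Å at the transition state. The forecast of 1.30 Å for H8-O4 was 0.05 Å too short, which counts as a hit. For the departing nitrogen, the optimised structure has C3-N2 at 1.62 Å at the reactant end of the path and C3-N2 at 2.24 Å at the transition state. The forecast of 2.05 Å for C3-N2 was 0.19 Å too short.

How far has each bond come? For this question, by bond order is meant the Wiberg bond order in the IAO basis, by charge the IAO charge, at B3LYP-D3(BJ)/def2-SVP. The saddle point carries a bond order of 0.34 for H8-O4 at the transition state, a bond order of 0.56 for H8-C8 and a bond order of 0.34 for C3-N2. The bond between the two carbons of the alkene stands at a bond order of 1.30 for C8-C3. The bond order of C3-N2 at the transition state, 0.34, is smaller than that of H8-C8, 0.56. On the atom with the formal negative charge, the calculation has a charge of -0.69 e on O4 at the reactant end of the path and a charge of -0.49 e on O4 at the transition state. The atom with the formal positive charge shows a charge of 0.27 e on N2 at the reactant end of the path and a charge of 0.10 e on N2 at the transition state. H8-O4 has made 39% of its change in bond order, and H8-C8 has made 41% of its change in bond order. C3-N2 has made 59% of its change in bond order. The three forming and breaking bonds have made 46% of their change in bond order on average. The saddle point also has a synchronicity of 0.87 at the transition state. The blind forecast that the transition state would be central holds: the transition state is central.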